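`C[CH:2]([C:7](=O)O)[NH:5][N:1]=O`

The forecaster thought first of a ring: four reacting atoms, C2, C7, N1 and N5, would have to exchange their bonds among themselves. What do the structures themselves say? The reactant is `C[CH:2]([C:7](=O)O)[NH:5][N:1]=O`. In it C2 carries a methyl group, the carboxyl carbon C7 and the nitrogen N5, and N5 carries the nitroso nitrogen N1. The products are `[H]/[N:5]=[CH:2]\C` and `O=[N:1][C:7](=O)O`. Set side by side, the drawings show that C7-N1 forms, that C2-C7 breaks and that N5-N1 breaks, while C2-N5 rises to a double bond.

How high should such an exchange lie? The forecaster reasoned that a four-centre swap of sigma bonds would lack good orbital support. It reasoned further that the lone pair of N5 should be conjugated into the nitroso group of the reactant, and that this stabilisation would have to be given up. The forecaster judged the products to be poor in energy, and it expected the cost of the small ring to come on top of that. From these thoughts the forecaster inferred its value for the barrier.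

Where should the saddle point lie between the two sides? The forecaster argued that a step with products so costly should have its transition state toward the product side. It pictured the N5-N1 bond as largely broken, with the nitrosyl unit expected to be detached from N5 and picked up by the departing carboxyl carbon. For C7-N1 the forecaster reasoned that the small ring would keep the two atoms near each other, and that the bond in the product should itself be long, so it expected a partly formed bond. With the imine character thought to be well developed, the forecaster concluded that the transition state would be late.

Bond orders (Wiberg, IAO basis) and IAO charges are ours, at B3LYP-D3(BJ)/def2-SVP on the geometries of the RGD1 data set. The saddle point and the energies are that set's own: electronic energies at B3LYP-D3/TZVP in the gas phase, each side as the set optimised it, each molecule on its own. The set assigned the saddle point to this reaction with a trained classifier, and it reports no path followed from it at a DFT level.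

What has to be known first is the geometry of the four-membered ring of reacting atoms. For the forming bond the optimised saddle point has a C7-N1 distance of 1.96 Å at the transition state. The forecast of 1.90 Å for C7-N1 is 0.06 Å shorter than the calculated value and counts as a hit. What of the bond between the two nitrogens? The same structure shows an N5-N1 distance of 1.85 Å. On that separation, the forecast of 2.00 Å for N5-N1 is 0.15 Å longer than the calculated value and counts as a hit. The third side of the ring that changes as drawn is the carbon-carbon bond, and here the calculation finds a C2-C7 distance of 2.08 Å.

A length alone does not tell what remains of a bond. The bond orders speak to that: C7-N1 with a bond order of 0.42, C2-C7 with a bond order of 0.35 and N5-N1 with a bond order of 0.54. The fourth side of the ring appears as C2-N5 with a bond order of 1.37. How far has each bond come, counted as a share of its own change? C7-N1 has made 40% of its change in bond order, C2-C7 has made 62% of its change in bond order, and N5-N1 has made 60% of its change in bond order. On average the three forming and breaking bonds stand at 54% of their change in bond order. The position of the saddle point: the blind forecast that the transition state would be late does not hold: this is a central transition state.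

What remains to be asked is the energy. Between the two sides the computed energies leave a reaction energy of 39.7 kcal/mol. For the way back there is a reverse barrier above the separate products that comes to 20.8 kcal/mol. In the forward direction the climb comes out as a 60.5 kcal/mol barrier above the reactant. As to its height, the blind forecast of 80.0 kcal/mol for the barrier lies 19.5 kcal/mol over the calculated value.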